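`C[S@:6]([CH2:4][C:7](c1cccc(Cl)c1)=[CH2:2])=[O:3]>>C[S:6][O:3][CH2:2][C:7](c1cccc(Cl)c1)=[CH2:4]`

`C[S@:6]([CH2:4][C:7](C=O)=[CH2:2])=[O:3]>>C[S:6][O:3][CH2:2][C:7](C=O)=[CH2:4]`

The two reactions drawn here belong to one class: read from left to right, each is a [2,3]-sigmatropic rearrangement of an allylic sulfoxide or selenoxide (the Mislow-Evans type).

What stays the same in both reactions, the 3-chlorophenyl member and the formyl member alike, is the working part of the molecule. Each starts as an allylic sulfoxide: S6 carries a methyl group, a double bond to O3 and a single bond to the methylene carbon C4. C4 is bonded to C7, and C7 is double-bonded to the terminal methylene carbon C2. The change is also shared: the new bond C2-O3 forms and C4-S6 breaks. In the same step C2-C7 drops to a single bond, C7-C4 rises to a double bond and S6-O3 drops to a single bond. The reacting atoms form a ring of five atoms at the transition state. The one group that differs stands on C7: the 3-chlorophenyl member has a 3-chlorophenyl ring there, the formyl member a formyl group. C7 is the middle carbon of the allyl unit: no bond to C7 forms or breaks as drawn, and it stands next to both C2 and C4. Each product is a sulfenate ester whose chain runs from the methyl group through S6 and O3 to C2, with the varied group on C7 and a terminal methylene at C4.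

A barrier means, for both members, the height above the reactant at its lowest located minimum; no structure is optimised anew for the other kind of energy: geometries and harmonic frequencies are those of B3LYP-D3(BJ)/def2-SVP; a gap is called only where it is larger than 1.0 kcal/mol; the level B3LYP-D3(BJ)/def2-SVP and the gas phase apply to every barrier here; to get the zero-point-corrected energy, the harmonic vibrations' zero-point energy is added to the electronic energy. The 3-chlorophenyl member's barrier stands at 12.1 kcal/mol and the formyl member's at 13.2 kcal/mol in electronic energy; the gap is 1.1 kcal/mol, and the lower barrier is the 3-chlorophenyl member's. In the zero-point-corrected energy, the 3-chlorophenyl member has a barrier of 11.3 kcal/mol and the formyl member one of 12.5 kcal/mol; between the two lies a gap of 1.2 kcal/mol, the 3-chlorophenyl member being the lower. The 3-chlorophenyl member's barrier moves by -0.8 kcal/mol from electronic energy to the zero-point-corrected energy, the formyl member's by -0.7 kcal/mol; with its sign, as the formyl member's barrier less the 3-chlorophenyl member's, the gap reads +1.1 kcal/mol and then +1.2 kcal/mol: a move of 0.1 kcal/mol. Across 131 counted pairs of 119 reactions in this class, by size, the median move is 0.7 kcal/mol for a barrier and 0.1 kcal/mol for a gap, and eight gaps of ten move by 0.2 kcal/mol or less; of the 76 pairs whose gap is called in electronic energy, the order in the zero-point-corrected energy is the same in 74, the reverse in none and too close to call in 2; this pair is among those counted. As for a further pair of this class, the gap in electronic energy carries over to the zero-point-corrected energy as it is, within 0.2 kcal/mol in eight cases of ten; a single barrier is another matter: its median move, 0.7 kcal/mol, is at least twice the gap's, 0.1 kcal/mol; the 0.2 kcal/mol comes from the spread of the gaps' moves and says nothing of the error of the harmonic treatment. With 0.1 kcal/mol, the move of this pair's gap lies within the allowance of 0.2 kcal/mol; and the order stands: the lower barrier is the 3-chlorophenyl member's in electronic energy and in the zero-point-corrected energy.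

How often such an estimate holds was counted on some computed cases of the class; for further cases it may hold less often.

Oxidised sulfur needs a larger basis than def2-SVP. With the geometries unchanged, a better level, ωB97M-V/def2-TZVP, gives electronic barriers of 24.8 kcal/mol for the 3-chlorophenyl member and 24.2 kcal/mol for the formyl member. By those values the two barriers are too close to rank. With zero-point energy, by the same corrections as above, they become 24.0 kcal/mol for the 3-chlorophenyl member and 23.5 kcal/mol for the formyl member, so there the two barriers are too close to rank.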